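The forecaster thought of a sigmatropic shift across a hexadiene as soon as it saw the two structures. Let me follow that thought before I look at any number.

I start with what is drawn. The reactant is `N#CC[C:3](=[CH2:7])[CH2:9][CH2:1][C:5](CC#N)=[CH2:4]`. C9-C1 is the single bond in the middle of the chain. C7 and C4 are the two methylene ends. C3 and C5 each carry a cyanomethyl group. In the product C7-C4 is the new bond and C9-C1 is lost. C3-C9 and C1-C5 rise to double bonds. C7-C3 and C5-C4 drop to single bonds. Written without labels, both sides are the same compound.

The forecaster reasoned that two identical halves should make the shift thermoneutral. It reasoned that the saddle point would then lie midway, and that the two partial bonds would be equal in length. The forecaster judged the cyanomethyl group to be close to a plain alkyl group. It mistakenly thought that the cyano group, which is in fact cut off from conjugation by a saturated carbon, could offer mild stabilisation to radical character at C3 and C5. From that it expected a barrier a little below that of the unsubstituted parent. It also expected both partial bonds to be pulled a little tighter than in the parent.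

Now the calculation. I take the geometry before anything else. The reacting atoms form a ring of six atoms, a chair. Inside that ring I ask about the closing contact. The optimised structure has C7-C4 measuring 2.05 Å at the transition state. On this distance, the forecast of 1.95 Å for C7-C4 came out 0.10 Å too short, which counts as a hit. I commit to that and move to the other partial bond. Across the ring I find C9-C1 measuring 2.05 Å. The forecast of 1.95 Å for C9-C1 came out 0.10 Å too short, which counts as a hit.

Next question: how does the saddle point move? It carries a single imaginary frequency of 558i cm-1. Within that motion, C7-C4 makes up 50% of the stretching of the two forming and breaking bonds in the imaginary mode.

Then the bond orders. A convention is needed here: charges are IAO charges and bond orders are Wiberg bond orders in the IAO basis, at B3LYP-D3(BJ)/def2-SVP. The four bonds along the two allyl pieces come next; I note C3-C9 with a bond order of 1.40 at the transition state and C7-C3 with a bond order of 1.40. For the two bonds that form and break, on average the two forming and breaking bonds stand at 50% of their change in bond order. As for where the saddle point lies, the blind forecast that the transition state would be central holds: the saddle point is central.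

Only the height is left. The bookkeeping comes before the number: barriers are counted from the reactant at its lowest located minimum; unless something else is named they are given in free energy (low modes after Grimme, 1 atm), in the gas phase, at ωB97X-D/def2-TZVP//B3LYP-D3(BJ)/def2-SVP. The two sides are separated by a 0.0 kcal/mol reaction energy in free energy (low modes after Grimme, 1 atm) between the separate, relaxed molecules of the two sides at ωB97X-D/def2-TZVP//B3LYP-D3(BJ)/def2-SVP in the gas phase. The climb to the chair comes out as a barrier of 35.1 kcal/mol in free energy (low modes after Grimme, 1 atm) above the reactant at its lowest located minimum at ωB97X-D/def2-TZVP//B3LYP-D3(BJ)/def2-SVP in the gas phase. The blind forecast of 33.0 kcal/mol for the barrier in free energy (low modes after Grimme, 1 atm) above the reactant at its lowest located minimum at ωB97X-D/def2-TZVP//B3LYP-D3(BJ)/def2-SVP in the gas phase came out 2.1 kcal/mol too low.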